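The reaction as drawn, `C/[N+:6]([CH2-:3])=[CH:8]/[C:5](C)=O.FC(F)(F)[CH:2]=[CH2:9]>>C[N:6]1[CH2:3][CH2:9][C@H:2](C(F)(F)F)[C@H:8]1[C:5](C)=O`, puts an acetyl group on one reacting carbon of the ylide and a trifluoromethyl group on one reacting carbon of the alkene. The step drawn here, read from left to right, is a 1,3-dipolar cycloaddition of an azomethine ylide to an alkene. In the ylide, N6 carries a methyl group and the formal positive charge. It is bonded to two carbons: C3, a methylene carbon with the formal negative charge, and C8, which bears one hydrogen and is drawn doubly bonded to the nitrogen. The acetyl group is attached to C8 through its carbonyl carbon, C5. The alkene is a chain of three carbons: C9 is its methylene end, and C2, doubly bonded to C9, bears one hydrogen and the trifluoromethyl group. Two bonds form, both between carbons. C8-C2 forms between the acetyl-bearing carbon of the ylide and the trifluoromethyl-bearing carbon of the alkene, and C3-C9 forms between the two methylene carbons. In the same step, C2-C9 and N6-C8 drop to single bonds. The product has a new five-membered ring made of N6, C3, C9, C2 and C8, and the formal charges are gone: the ring nitrogen is a neutral amine with its methyl group, C3 and C9 are ring methylene carbons, C8 bears the acetyl group and C2 the trifluoromethyl group, and C2 and C8 are neighbouring stereocentres as drawn. The transition state of this step has the shape endo, with the acetyl carbonyl group s-cis to the reacting N6-C8 double bond. Electronic energies in the gas phase, barriers from the complex of the two partners; both levels on geometries from B3LYP-D3(BJ)/def2-SVP. A complex of the two molecules lies 10.2 kcal/mol below them at B3LYP-D3(BJ)/def2-SVP, and the saddle point 5.7 kcal/mol below them: counted from the separated molecules the barrier would be negative, so the barriers here count from the complex. Keep basis-set superposition in mind: with a double-zeta basis, partners that sit close use each other's basis functions, so the complex and the saddle point both come out a few kcal/mol too low relative to the separated molecules. This step's barrier is 4.5 kcal/mol at B3LYP-D3(BJ)/def2-SVP and 7.2 kcal/mol at ωB97M-V/def2-TZVP: it moves by +2.7 kcal/mol. Its class, 308 steps computed alike, has a median of +1.5 kcal/mol for that change, with eight of ten from +0.4 kcal/mol to +2.5 kcal/mol: this step lies over the upper end of that span. In eight of ten or more of these steps the class's median, added to the barrier at B3LYP-D3(BJ)/def2-SVP, gave the barrier at ωB97M-V/def2-TZVP to within 1.1 kcal/mol: on a next step of the class computed alike allow for that much. On this step itself 4.5 kcal/mol with the median added gives 6.0 kcal/mol, 1.2 kcal/mol from the 7.2 kcal/mol at ωB97M-V/def2-TZVP: outside that allowance; without the median added the miss is 2.7 kcal/mol; this step is itself among the 308 steps counted.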